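Let us put on the board what the forecaster can see and what it cannot. It sees the structures, the bonds that change, the level and the medium, and it sees no number of the calculation. We write the step out in full: `CO[C@@H]1C[C@@H](CNc2cc(NCc3ccccc3)n3ncc(C(C)C)c3n2)[N@@+:8]([CH2:2][CH:9]=[CH2:5])([O-:7])C1>>c1c(NC[C@H]2[N:8]([O:7][CH2:5][CH:9]=[CH2:2])C[C@@H](C2)OC)nc2c(C(C)C)cnn2c1NCc1ccccc1`. The reaction is a [2,3]-sigmatropic shift of an N-allyl amine oxide. Now we read the drawing. In the reactant N8 carries a formal plus charge and O7, bonded to it, a formal minus charge. The allyl group is bonded to N8 through C2, and its other terminus is C5. Between the two sides C5-O7 forms, C2-N8 breaks, C5-C9 drops to a single bond and C9-C2 becomes a double bond.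

What does the forecaster make of this? The forecaster reasoned that the step should give off energy, since the charge-separated nitrogen-oxygen unit would be neutralised, and that this should count most in the gas phase. It judged the bond to the positive nitrogen weak and the anionic oxygen a good nucleophile, so it expected a low intrinsic barrier. It also thought that the side-chain amine hydrogen might make a weak contact with the oxide oxygen in the reactant. That contact should favour the reactant over the transition state, and the forecaster expected it to add to the barrier. The forecaster judged the barrier by weighing the one against the other. For the lengths, the forecaster pictured an early transition state with the forming C5-O7 bond staying long. It expected the allyl fragment to loosen so that O7 could reach C5, and it reasoned that C2-N8 should stretch clearly for that reason.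

Now we turn to the calculation. The neural network potential OrbMol v2 produced energies and coordinates. Gas-phase electronic energy is meant, measured from the starting minimum. Over the whole step we note a reaction energy that comes to -7.6 kcal/mol from start to end of the path. Which height do we write beside the saddle point? The calculation gives a 25.5 kcal/mol barrier. The blind guess of 19.0 kcal/mol for the barrier ended up 6.5 kcal/mol too low. The barrier is that of one starting conformer.

How far have the bonds come at that saddle point? Bond orders are of Wiberg's kind, from GFN2-xTB. The two bonds that are made and broken show a C5-O7 bond order of 0.46 in the transition state and a C2-N8 bond order of 0.39. Inside the allyl unit we read a C9-C2 bond order of 1.47 and a C5-C9 bond order of 1.41.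

Lengths are what we want next, and we take the breaking bond now. The reactant has C2-N8 measuring 1.51 Å at the path's start. The computed saddle point shows C2-N8 of length 1.96 Å at the transition state. The guess of 1.98 Å for C2-N8 ended up 0.02 Å too long. We move across the board to the forming bond. The product has C5-O7 measuring 1.42 Å at the product end of the path. In the saddle point we find C5-O7 measuring 1.90 Å at the saddle. The guess of 2.12 Å for C5-O7 came out 0.22 Å too long. The potential was built to copy ωB97M-V in def2-TZVPD. The energy of the saddle point was lowered by three tenths of a kcal/mol, to match DFT on related steps.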